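Which bonds have to be made and broken in `O=[C:3]([N:4]=[N+:2]=[N-:5])[c:6]1ccccc1C1CCCC1>>[N:5]#[N:2].O=[C:3]=[N:4][c:6]1ccccc1C1CCCC1`? C6-N4 has to form, while C6-C3 and N4-N2 have to break. C3-N4 rises to a double bond in the same step, and N2-N5 is drawn double on the left and triple on the right. Count them up and you have one bond forming and two breaking, with N2 and N5 leaving as a small molecule of their own. As drawn, from left to right, this step is a Curtius rearrangement.

Where do the structures come from? The saddle point and the minima on both sides were optimised at B3LYP-D3(BJ)/def2-SVP, and every other level you meet today is a single point on those geometries. A barrier in a paper is always a barrier at some level, so let's put three questions. How high is the barrier at each level? What reaction energy does each level give? And how far does each barrier lie from the one at the geometry's own level?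

One convention before the numbers: energies are given in electronic energy at B3LYP-D3(BJ)/def2-SVP in the gas phase, unless something else is named, and a barrier is counted from the reactant at its lowest located minimum.

So how high is the saddle point? The geometry's own level gives a 36.7 kcal/mol barrier in electronic energy above the reactant at its lowest located minimum at B3LYP-D3(BJ)/def2-SVP in the gas phase. Now take the level that keeps the basis set of the geometry: there the calculation finds a 41.5 kcal/mol barrier in electronic energy above the reactant at its lowest located minimum at PBE0-D3(BJ)/def2-SVP//B3LYP-D3(BJ)/def2-SVP in the gas phase. Then come three levels that share one functional and differ in basis set. The opening member of that trio yields a 33.3 kcal/mol barrier in electronic energy above the reactant at its lowest located minimum at M06-2X/6-31G(d)//B3LYP-D3(BJ)/def2-SVP in the gas phase. The second has a 30.1 kcal/mol barrier in electronic energy above the reactant at its lowest located minimum at M06-2X/6-311+G(d,p)//B3LYP-D3(BJ)/def2-SVP in the gas phase. The third has a 31.6 kcal/mol barrier in electronic energy above the reactant at its lowest located minimum at M06-2X/def2-TZVP//B3LYP-D3(BJ)/def2-SVP in the gas phase. What remains? One level with a functional of its own, and it yields a 32.0 kcal/mol barrier in electronic energy above the reactant at its lowest located minimum at ωB97X-D/def2-TZVP//B3LYP-D3(BJ)/def2-SVP in the gas phase.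

Now the reaction energies, in the same sequence. The geometry's own level has a reaction energy of -46.9 kcal/mol in electronic energy between the separate, relaxed molecules of the two sides at B3LYP-D3(BJ)/def2-SVP in the gas phase. The level with the shared basis set has a reaction energy of -43.0 kcal/mol in electronic energy between the separate, relaxed molecules of the two sides at PBE0-D3(BJ)/def2-SVP//B3LYP-D3(BJ)/def2-SVP in the gas phase. The trio opens with a reaction energy of -52.6 kcal/mol in electronic energy between the separate, relaxed molecules of the two sides at M06-2X/6-31G(d)//B3LYP-D3(BJ)/def2-SVP in the gas phase. Its second member has a reaction energy of -57.0 kcal/mol in electronic energy between the separate, relaxed molecules of the two sides at M06-2X/6-311+G(d,p)//B3LYP-D3(BJ)/def2-SVP in the gas phase. Its third has a reaction energy of -56.3 kcal/mol in electronic energy between the separate, relaxed molecules of the two sides at M06-2X/def2-TZVP//B3LYP-D3(BJ)/def2-SVP in the gas phase. The remaining level has a reaction energy of -54.2 kcal/mol in electronic energy between the separate, relaxed molecules of the two sides at ωB97X-D/def2-TZVP//B3LYP-D3(BJ)/def2-SVP in the gas phase.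

Finally, what separates each barrier from the one you started with? Begin again with the level that keeps the basis set: in electronic energy in the gas phase, the change from B3LYP-D3(BJ)/def2-SVP to PBE0-D3(BJ)/def2-SVP//B3LYP-D3(BJ)/def2-SVP raises the barrier, counted from the reactant at its lowest located minimum, by 4.8 kcal/mol. For the opening member of the trio, in electronic energy in the gas phase, the change from B3LYP-D3(BJ)/def2-SVP to M06-2X/6-31G(d)//B3LYP-D3(BJ)/def2-SVP lowers the barrier, counted from the reactant at its lowest located minimum, by 3.4 kcal/mol. For the second, in electronic energy in the gas phase, the change from B3LYP-D3(BJ)/def2-SVP to M06-2X/6-311+G(d,p)//B3LYP-D3(BJ)/def2-SVP lowers the barrier, counted from the reactant at its lowest located minimum, by 6.6 kcal/mol. For the third, in electronic energy in the gas phase, the change from B3LYP-D3(BJ)/def2-SVP to M06-2X/def2-TZVP//B3LYP-D3(BJ)/def2-SVP lowers the barrier, counted from the reactant at its lowest located minimum, by 5.1 kcal/mol. And for the level with its own functional, in electronic energy in the gas phase, the change from B3LYP-D3(BJ)/def2-SVP to ωB97X-D/def2-TZVP//B3LYP-D3(BJ)/def2-SVP lowers the barrier, counted from the reactant at its lowest located minimum, by 4.7 kcal/mol.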